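What can be read off the drawing before any number is asked for? The reactant `C[CH:6]([OH:9])[CH:5](O)[O:1]O` has two neighbouring carbons, C5 and C6, that stay joined throughout. C5 carries a hydroxyl group that takes no part, a hydrogen, and the hydroperoxy group, attached through O1. C6 carries a methyl group, a hydrogen, and the hydroxyl group whose oxygen is O9. In the product `C[CH:6]([O:1]O)[CH:5](O)[OH:9]` the two oxygen groups have traded places. The list of changes is short: C5-O1 breaks, C6-O9 breaks, C5-O9 forms, C6-O1 forms. The four reacting atoms C5, C6, O1 and O9 make up a ring of four atoms at the transition state.

What would somebody say who had only these structures? The forecaster reasoned that a swap through a four-centre arrangement should be costly, since orbital alignment was thought to be poor there, and it reasoned that little would relieve the electron deficiency at the carbon being vacated. The forecaster judged C5-O1 to be the weakest of the four bonds, since the peroxide oxygen should leave readily and since the spectator hydroxyl on C5 could steady the cationic character left behind. It therefore expected C5-O1 to change before C6-O1. With breaking in front and forming behind, the transition state was expected to be central. The forecaster also expected two stages under one barrier, a loosening of C5-O1 that would be succeeded by the transfer of both groups.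

Before any of this can be tested, two conventions have to be known. On bookkeeping, the charges are IAO charges and the bond orders are of Wiberg's kind, in the IAO basis. On energies, what follows is electronic energy at B3LYP-D3(BJ)/def2-SVP in the gas phase wherever nothing else is named, with each barrier counted from the minimum at the reactant end of the path.

Where do the four contacts around the ring stand when the link between C5 and the hydroperoxy oxygen is the one to watch? In the calculation, 23% into the stretch of the path in which the bonds change, the electronic energy at B3LYP-D3(BJ)/def2-SVP in the gas phase stands at 42.6 kcal/mol above the minimum at the reactant end of the path; C5-O9 is 2.24 Å long (bond order 0.07), C6-O1 is 2.43 Å long (0.02), C5-O1 is 2.09 Å long (0.49), C6-O9 is 1.43 Å long (0.92). Is there a sequence to be named for the two bonds of O1? The blind forecast that C5-O1 would change before C6-O1 along the path holds: along the path C5-O1 changes before C6-O1. And the hydroxyl oxygen's own bond to C6? There, along the path C5-O1 changes before C6-O9.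

The next thing to know is where the top of the path lies. The computed path says that the transition state lies at 59% of the stretch of the path in which the bonds change. As to its character, the blind forecast that the transition state would be central holds: judged by how far the bond changes have come, the transition state is central.

How high is that top? The climb comes out as a 72.9 kcal/mol barrier in electronic energy above the minimum at the reactant end of the path at B3LYP-D3(BJ)/def2-SVP in the gas phase. A second functional on the same geometry yields a 75.5 kcal/mol barrier in electronic energy above the minimum at the reactant end of the path at ωB97M-V/def2-TZVP//B3LYP-D3(BJ)/def2-SVP in the gas phase. Set against the height: the blind forecast of 42.0 kcal/mol for the barrier in electronic energy above the minimum at the reactant end of the path at B3LYP-D3(BJ)/def2-SVP in the gas phase was 30.9 kcal/mol too low.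

Does the profile divide into parts? Concerning the shape of the path, the blind forecast that the path would run in two stages does not hold: the path has a single stage.

What remains to be checked is the product end, where the two new contacts and the two old ones can be looked at once again: 98% into the stretch of the path in which the bonds change, the electronic energy at B3LYP-D3(BJ)/def2-SVP in the gas phase stands at 18.6 kcal/mol above the minimum at the reactant end of the path; C5-O9 is 1.52 Å long (bond order 0.87), C6-O1 is 1.52 Å long (0.87), C5-O1 is 2.48 Å long (0.02), C6-O9 is 2.20 Å long (0.04).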